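`[CH2:5]=[CH:6][CH2:8][O:2][CH:3]=[CH2:9]>>[CH2:5]([CH:6]=[CH2:8])[CH2:9][CH:3]=[O:2]`

`C[C:3]([O:2][CH2:8][CH:6]=[CH2:5])=[CH2:9]>>C[C:3](=[O:2])[CH2:9][CH2:5][CH:6]=[CH2:8]`

The pair shown is made of two reactions of a single class: from left to right as drawn, a Claisen-type [3,3]-sigmatropic rearrangement of an allyl vinyl or allyl aryl ether, sulfide or amine each time.

In both the hydrogen member and the methyl member, every bond that changes lies within one chain of six labelled atoms: C5, C6, C8, O2, C3 and C9. The left-hand side of each reaction is an ether, in which O2 joins an allyl unit, with its double bond at C6-C5, to a vinyl unit, with its double bond at C9-C3. The right-hand side is an open-chain carbonyl compound with a terminal double bond. C9-C5 is the new bond, and O2-C8 is lost. C3-O2 and C8-C6 each rise to a double bond, while C9-C3 and C6-C5 each drop to a single bond. The one changed group stands on C3, an atom whose bonds change, on both sides: a hydrogen atom in the hydrogen member, which gives an aldehyde, and a methyl group in the methyl member, which gives a ketone.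

Lower means more negative or less positive, and a lower member is named only where the two differ by more than 1.0 kcal/mol; the four reaction energies are electronic energies, computed at B3LYP-D3(BJ)/def2-SVP; structures are not part of the comparison: reactants and products are the gas-phase ones in both media; a reaction energy is, for both members, the difference between the reactant and the product, each at its lowest located minimum, left-hand side subtracted from right-hand side. The reaction energies in the gas phase are -17.0 kcal/mol (the hydrogen member) and -19.4 kcal/mol (the methyl member), so that the methyl member lies 2.4 kcal/mol lower. Taken in a conductor-like polarizable continuum model of toluene, the reaction energy is -17.9 kcal/mol in the hydrogen member's case and -20.4 kcal/mol in the methyl member's; the two differ by 2.5 kcal/mol, with the methyl member the lower. The methyl member's reaction energy less the hydrogen member's equals the energy of an exchange on paper, in which the methyl member's reaction runs forwards and the hydrogen member's backwards. The hydrogen member's reaction energy shifts by -0.9 kcal/mol between the gas phase and the conductor-like model of toluene; the methyl member's shifts by -1.0 kcal/mol; that takes the difference from -2.4 kcal/mol to -2.5 kcal/mol: a change of 0.1 kcal/mol. From 1,515 reactions of this class 1,477 pairs were formed and counted: a pair's difference changes by a median of 0.3 kcal/mol, against 0.6 kcal/mol for a reaction energy alone, both as sizes; in eight pairs out of ten the change is 0.6 kcal/mol or less; 1,083 pairs can be ranked in the gas phase, and in the conductor-like model of toluene the ranking is unchanged in 1,015, reversed in none and lost, as too close, in 68; this pair was itself counted. For one more pair from the class, the difference in the conductor-like model of toluene can be put equal to the one in the gas phase, a rule that is off by 0.6 kcal/mol or less eight times out of ten; in 1,015 of the 1,083 ranked pairs the lower member stays the same; single reaction energies are shifted at least twice as much, 0.6 kcal/mol against 0.3 kcal/mol in the median; the 0.6 kcal/mol reflects how the differences scatter, not how accurate the continuum model is. In this pair the difference changes by 0.1 kcal/mol, within the rule's 0.6 kcal/mol; in the gas phase as in the conductor-like model of toluene, the lower reaction energy belongs to the methyl member.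

How often such an estimate holds was counted on some computed cases of the class; for further cases it may hold less often.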